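`COC(=O)[C@@:9]12C[C@H]([Se]C)[C@@H:1]([CH:7]=[N:3]1)[N:8]=[N:5]2`

Two bonds have to break here, C9-N5 and N8-C1, and you can read both off the reaction as drawn: `COC(=O)[C@@:9]12C[C@H]([Se]C)[C@@H:1]([CH:7]=[N:3]1)[N:8]=[N:5]2>>COC(=O)[C:9]1=[N:3][CH:7]=[CH:1][C@@H]([Se]C)C1.[N:8]#[N:5]`. No new pair of atoms gets joined anywhere.

The step drawn here, read from left to right, is a retro-Diels-Alder loss of dinitrogen from the bicyclic adduct of an azine and an alkene.

Take the reactant apart with me. C9 and C1 are the bridgeheads, and three bridges of two atoms each run between them. One bridge is N5 and N8, joined by a double bond. The second is N3 and C7, also joined by a double bond, with N3 on C9 and C7 on C1. The third is a methylene group on C9, then the carbon that bears the methylseleno group, and that carbon is attached to C1. C9 also carries the ester group.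

Now cut C9-N5 and N8-C1 in your head. The bridge of N5 and N8 leaves as dinitrogen, `[N:8]#[N:5]`, and N5-N8 becomes its triple bond. What stays behind is a six-membered ring, `COC(=O)[C:9]1=[N:3][CH:7]=[CH:1][C@@H]([Se]C)C1`. Compare the two drawings and you see the rest: C9-N3 rises to a double bond, C7-N3 drops to a single bond, and C1-C7 rises to a double bond.

That is as far as the drawing takes you, so let us turn to the calculation. For the energies, barriers are counted from the minimum at the reactant end of the path; unless something else is named they are given in electronic energy, in the gas phase, at B3LYP-D3(BJ)/def2-SVP. As for the bonds, the charges are IAO charges and the bond orders are of Wiberg's kind, in the IAO basis. The path runs in one stage.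

Look at the two breaking bonds, C9-N5 and N8-C1, on that path: at 4% of the stretch of the path in which the bonds change the electronic energy at B3LYP-D3(BJ)/def2-SVP in the gas phase is 1.7 kcal/mol above the minimum at the reactant end of the path, with C9-N5 at 1.64 Å (bond order 0.80), N8-C1 at 1.57 Å (0.87).

Where does the transition state lie? The transition state lies at 25% of the stretch of the path in which the bonds change.

How high is the climb to it? The path has a barrier of 5.2 kcal/mol in electronic energy above the minimum at the reactant end of the path at B3LYP-D3(BJ)/def2-SVP in the gas phase. Beside it stands a barrier of 9.3 kcal/mol in electronic energy above the minimum at the reactant end of the path at ωB97M-V/def2-TZVP//B3LYP-D3(BJ)/def2-SVP in the gas phase.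

And how far have the two breaking bonds come at that saddle point? The two breaking bonds have made 36% of their change in bond order at the transition state, on average: by that measure (under 40% early, over 60% late) it is early; where it lies on the way, in per cent of the stretch, is another measure.

Where do C9-N5 and N8-C1 stand further along? At 77% of the stretch of the path in which the bonds change the electronic energy at B3LYP-D3(BJ)/def2-SVP in the gas phase is 17.5 kcal/mol below the minimum at the reactant end of the path, with C9-N5 at 2.32 Å (bond order 0.09), N8-C1 at 2.30 Å (0.10).

The point at 77% of that stretch is not the path's end: its energy stands 24.2 kcal/mol above the minimum at the product end of the path. The calculation gives a reaction energy in electronic energy between the minima at the two ends of the path at B3LYP-D3(BJ)/def2-SVP in the gas phase that comes to -41.7 kcal/mol.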